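Start at the reactant end of the path, and trust only what is drawn: `C[C:6]1(C)[C:9](Oc2ccccc2)=[CH:1][CH2:3][S:5]1(=O)=O>>C[C:6](C)=[C:9](Oc1ccccc1)[CH:1]=[CH2:3].O=[S:5]=O`. On the left stands a five-membered ring of S5, C6, C9, C1 and C3. S5 carries two oxygens, each drawn with a double bond. C6 carries two methyl groups and is also joined to C9 and S5. C9 carries a phenoxy group and shares the ring's double bond with C1, and C3 is a methylene joined to S5. As drawn, from left to right, this step is a cheletropic loss of sulfur dioxide from a 3-sulfolene to a diene.

Now count what the drawing demands. Two bonds break, C6-S5 and C3-S5. C6-C9 rises to a double bond, C1-C3 rises to a double bond, and C9-C1 drops to a single bond. On the right the five-membered ring is gone: C6, C9, C1 and C3 form an open chain, the phenoxy group stays on C9, and S5 leaves with both its oxygens as sulfur dioxide. That is bookkeeping and nothing more. A drawing carries no energy, and it marks no saddle point.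

A sceptic wants the terms of every figure spelled out in advance. The setting, unless another is named: electronic energy, B3LYP-D3(BJ)/def2-SVP, the gas phase, with a barrier measured from the minimum at the reactant end of the path. Also, by bond order is meant the Wiberg bond order in the IAO basis.

Take S5 and its two carbon neighbours, C6 and C3. How long is each bond to S5 near the start of the stretch, and what is its bond order? 3% into the stretch of the path in which the bonds change, the electronic energy at B3LYP-D3(BJ)/def2-SVP in the gas phase stands at 5.8 kcal/mol above the minimum at the reactant end of the path; C6-S5 is 1.91 Å long (bond order 0.66), C3-S5 is 1.90 Å long (0.70).

Stay with S5. Where does the transition state lie? 44% of the stretch of the path in which the bonds change lies before the transition state. Is that place early, central or late? Early or late is judged here by the bond orders: on average the two breaking bonds have come 53% of their way at the transition state (early under 40%, late over 60%), which makes it central; the place on the way, in per cent of the stretch, is a second measure. And what do C6-S5 and C3-S5 look like at that place? 44% into the stretch of the path in which the bonds change, the electronic energy at B3LYP-D3(BJ)/def2-SVP in the gas phase stands at 18.9 kcal/mol above the minimum at the reactant end of the path; C6-S5 is 2.17 Å long (bond order 0.43), C3-S5 is 2.43 Å long (0.29).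

How high is that saddle point, and does one level deserve trust on its own? The calculation finds a barrier that comes to 18.9 kcal/mol in electronic energy above the minimum at the reactant end of the path at B3LYP-D3(BJ)/def2-SVP in the gas phase. Beside it stands a barrier that comes to 34.8 kcal/mol in electronic energy above the minimum at the reactant end of the path at ωB97M-V/def2-TZVP//B3LYP-D3(BJ)/def2-SVP in the gas phase. The path has a single stage.

One more look at S5 is owed. What remains of C6-S5 and C3-S5 on the descent? 97% into the stretch of the path in which the bonds change, the electronic energy at B3LYP-D3(BJ)/def2-SVP in the gas phase stands at 7.6 kcal/mol above the minimum at the reactant end of the path; C6-S5 is 2.63 Å long (bond order 0.13), C3-S5 is 3.03 Å long (0.03).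

From the point at 97% of that stretch the energy has 6.4 kcal/mol yet to fall to the minimum at the product end of the path. The step comes out with a reaction energy of 1.2 kcal/mol in electronic energy between the minima at the two ends of the path at B3LYP-D3(BJ)/def2-SVP in the gas phase. With the geometries unchanged, a better level, ωB97M-V/def2-TZVP, gives this step a reaction energy of +16.3 kcal/mol.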